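Here is the reaction for today: `CC(=O)[N-:7]/[N+:8](C)=[N:2]/C.C/[CH:6]=[CH:4]\C>>CC(=O)[N:7]1[N:8](C)[N:2](C)[C@@H:6](C)[C@H:4]1C`. As drawn, from left to right, this step is a 1,3-dipolar cycloaddition of an azimine to an alkene. Which bonds do you have to make? N2-C6 forms and N7-C4 forms. And what becomes of the double bonds? N2-N8 drops to a single bond, and C6-C4 drops to a single bond. Now, what are you starting from? The azimine is a chain of three nitrogens. N7, at one end, carries an acetyl group and the formal negative charge. N8, in the middle, carries a methyl group and the formal positive charge. N2, at the other end, carries a methyl group. The alkene has one methyl group and one hydrogen on each of C6 and C4, and the two methyl groups are drawn cis. What do you end up with? The product is a saturated ring of five atoms, three nitrogens in a row and two carbons, with no formal charges. Every atom of that ring bears a substituent, and C6 and C4 are now stereocentres. The level is B3LYP-D3(BJ)/def2-SVP throughout, and the kind of energy is electronic; as its zero a barrier has the separated molecules; every structure stays as optimised in the gas phase; a solvent model changes the energy alone. For this step the calculation gives a barrier of 8.2 kcal/mol in the gas phase and of 10.1 kcal/mol in a conductor-like polarizable continuum model of acetonitrile; the shift with the change of medium is +1.9 kcal/mol. With 203 steps of this class counted, the shifts centre on a median of +4.1 kcal/mol, with eight of ten inside +1.7 kcal/mol to +6.3 kcal/mol; this step belongs to those counted and lies within that span. Where a further step of this class comes in, to get the barrier in the conductor-like model of acetonitrile, add 4.1 kcal/mol to the one in the gas phase; the margin that goes with the estimate is 2.4 kcal/mol, the farthest that the span runs from its median; the margin takes up the spread of the shift: how near a continuum model comes to a real solvent is another matter; at 2.4 kcal/mol the margin is over half of the median's 4.1 kcal/mol: the rule says which way the barrier shifts rather than how far. Taking this step as the case, 8.2 kcal/mol plus 4.1 kcal/mol is 12.3 kcal/mol; in the conductor-like model of acetonitrile the calculation finds 10.1 kcal/mol; the two lie 2.2 kcal/mol apart, inside the margin; had nothing been added, only 1.9 kcal/mol would lie between the two: this step is served better without the rule.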